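What has to be known before any energy is mentioned? Only what the two drawings hold. One molecule is `CN(C)C(=O)[CH:3]=[N+:5]=[N-:7]`: C3 carries one hydrogen and the dimethylamide group, bound through its carbonyl carbon. C3 is joined to N5, which bears the formal positive charge, and N5 is joined to N7, which bears the formal negative charge. The other molecule is `CCOC[C:6]#[CH:1]`: C1 is the terminal alkyne carbon with its hydrogen, and C6 carries a methylene group joined to the ethoxy oxygen.

The step as drawn is `CN(C)C(=O)[CH:3]=[N+:5]=[N-:7].CCOC[C:6]#[CH:1]>>CCOC[C:6]1=[CH:1][C@@H:3](C(=O)N(C)C)[N:5]=[N:7]1`.

The step drawn here, read from left to right, is a 1,3-dipolar cycloaddition of a diazo compound to an alkyne.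

Which bonds must change? C3-C1 forms and N7-C6 forms, and in the product a ring of five atoms closes through C3, N5, N7, C6 and C1. C3-N5 drops to a single bond. C1-C6 is drawn triple on the left and double on the right.

The saddle point and the minima on both sides were optimised at B3LYP-D3(BJ)/def2-SVP; every other level here is a single point on those structures. At the saddle point the reacting atoms form a ring of five atoms, and the arrangement is s-trans: the non-reacting carbonyl group on C3 has its oxygen on the side of its bond to C3 away from the double bond C3-N5.

How high is the saddle point? Does that number stay put at another level? And how far apart do the levels stand?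

The level is B3LYP-D3(BJ)/def2-SVP in the gas phase, the energies are given in electronic energy and a barrier is counted from the separated molecules, unless something else is named. The step has a barrier that comes to 15.0 kcal/mol above the separated molecules, in electronic energy at B3LYP-D3(BJ)/def2-SVP in the gas phase. A single point on the same structures yields a barrier that comes to 21.4 kcal/mol above the separated molecules, in electronic energy at M06-2X/def2-TZVP//B3LYP-D3(BJ)/def2-SVP in the gas phase. The second single point yields a barrier that comes to 19.6 kcal/mol above the separated molecules, in electronic energy at ωB97X-D/6-311+G(d,p)//B3LYP-D3(BJ)/def2-SVP in the gas phase.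

What of the two ends of the step? The geometry's own level returns a reaction energy that comes to -51.5 kcal/mol between the separate, relaxed molecules of the two sides, in electronic energy at B3LYP-D3(BJ)/def2-SVP in the gas phase. The first single point yields a reaction energy that comes to -46.9 kcal/mol between the separate, relaxed molecules of the two sides, in electronic energy at M06-2X/def2-TZVP//B3LYP-D3(BJ)/def2-SVP in the gas phase. The second yields a reaction energy that comes to -52.6 kcal/mol between the separate, relaxed molecules of the two sides, in electronic energy at ωB97X-D/6-311+G(d,p)//B3LYP-D3(BJ)/def2-SVP in the gas phase.

How large is the gap between each single-point barrier and the barrier at the geometry's own level? Taking the levels in the same sequence, from B3LYP-D3(BJ)/def2-SVP to M06-2X/def2-TZVP//B3LYP-D3(BJ)/def2-SVP the barrier, counted from the separated molecules, rises by 6.4 kcal/mol; both barriers are in electronic energy in the gas phase. For the remaining level, from B3LYP-D3(BJ)/def2-SVP to ωB97X-D/6-311+G(d,p)//B3LYP-D3(BJ)/def2-SVP the barrier, counted from the separated molecules, rises by 4.6 kcal/mol; both barriers are in electronic energy in the gas phase.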